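The step as drawn is `Br[c:9]1[cH:4][cH:8]o[cH:1]1.O=[N+]([O-])/[CH:5]=[CH:2]/C1CC1>>O=[N+]([O-])[C@H:5]1[C@@H:1]2O[C@@H:8]([CH:4]=[C:9]2Br)[C@@H:2]1C1CC1`. On the five-membered ring, the bromine stands on C9, and C9 is bonded to C1, one of the two carbons attached to the ring oxygen. The other such carbon, C8, carries a hydrogen, as does its neighbour C4. On the other molecule, the nitro group stands on C5 and the cyclopropyl group on C2, the two ends of the carbon-carbon double bond. Two bonds form: C1-C5 links the nitro-bearing carbon to the carbon beside the bromine, and C8-C2 links the cyclopropyl-bearing carbon to the carbon on the other side of the ring oxygen. C2-C5 drops to a single bond, and C4-C9 rises to a double bond that carries the bromine in the product, where the ring oxygen bridges C1 and C8.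

The step drawn here, read from left to right, is a Diels-Alder reaction.

The saddle point and the minima on both sides were optimised at B3LYP-D3(BJ)/def2-SVP, and at the saddle point the reacting atoms form a ring of six atoms in an endo arrangement. Two further levels, M06-2X/6-31G(d) and ωB97X-D/def2-SVP, enter as single points on those geometries. How high is the barrier at the level of the geometry? How far from that value do the two single-point levels place it, and what reaction energy does each give?

Unless the sentence names something else, read every energy as electronic energy at B3LYP-D3(BJ)/def2-SVP in the gas phase and every barrier as measured from the separated molecules. The calculation gives a barrier that comes to 15.6 kcal/mol in electronic energy above the separated molecules at B3LYP-D3(BJ)/def2-SVP in the gas phase. For the step from end to end, it gives a -10.5 kcal/mol reaction energy in electronic energy between the separate, relaxed molecules of the two sides at B3LYP-D3(BJ)/def2-SVP in the gas phase.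

Of the single points, one yields a barrier that comes to 15.4 kcal/mol in electronic energy above the separated molecules at M06-2X/6-31G(d)//B3LYP-D3(BJ)/def2-SVP in the gas phase. Alongside it comes a -16.0 kcal/mol reaction energy in electronic energy between the separate, relaxed molecules of the two sides at M06-2X/6-31G(d)//B3LYP-D3(BJ)/def2-SVP in the gas phase. In electronic energy in the gas phase, the change from B3LYP-D3(BJ)/def2-SVP to M06-2X/6-31G(d)//B3LYP-D3(BJ)/def2-SVP moves the barrier, counted from the separated molecules, by 0.2 kcal/mol: the two values count as about the same.

The remaining single point yields a barrier that comes to 17.3 kcal/mol in electronic energy above the separated molecules at ωB97X-D/def2-SVP//B3LYP-D3(BJ)/def2-SVP in the gas phase. Its companion for the whole step is a -16.7 kcal/mol reaction energy in electronic energy between the separate, relaxed molecules of the two sides at ωB97X-D/def2-SVP//B3LYP-D3(BJ)/def2-SVP in the gas phase. In electronic energy in the gas phase, the change from B3LYP-D3(BJ)/def2-SVP to ωB97X-D/def2-SVP//B3LYP-D3(BJ)/def2-SVP raises the barrier, counted from the separated molecules, by 1.7 kcal/mol.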